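The step is drawn as `[N-:5]=[N+:1]=[O:7].c1ccc([C:8]#[CH:6])nc1>>c1ccc(-[c:8]2[n:5][n:1][o:7][cH:6]2)nc1`. On the alkyne `[CH:6]#[C:8]c1ccccn1`, C8 carries a pyridine ring, attached through the ring carbon that is bonded directly to the ring nitrogen, and C6 carries a hydrogen. As drawn, from left to right, this step is a 1,3-dipolar cycloaddition of nitrous oxide to an alkyne. The partner of the alkyne, `[N-:5]=[N+:1]=[O:7]`, is a chain of three atoms that ends at N5 and O7, with N1 in the middle. As drawn, N1 bears a formal positive charge and N5 a formal negative charge, while O7 is uncharged. N1-N5 and O7-N1 are both drawn as double bonds, and C6-C8 is drawn as a triple bond. Two bonds form in the step, each joining an end of the chain to a carbon of the alkyne: O7-C6 forms between the oxygen and the hydrogen-bearing carbon, and N5-C8 forms between the negatively charged nitrogen and the carbon that carries the pyridine ring. The product `c1ccc(-[c:8]2[cH:6][o:7][n:1][n:5]2)nc1` contains a new ring of five atoms: one oxygen, two nitrogens and two carbons. It is drawn neutral, with the pyridine ring on C8 and the hydrogen on C6. In the steps of this class two molecules meet at the saddle point; either barrier is a height above the separated molecules; energies, harmonic frequencies and geometries are from B3LYP-D3(BJ)/def2-SVP, each gas ideal, 1 atm, 298.15 K. Three terms lead from the electronic barrier to the free energy of activation: zero-point energy, thermal enthalpy, and minus the temperature times the entropy, each as a change. The correction of +10.7 kcal/mol carries this step's electronic barrier, 23.7 kcal/mol, to the barrier in free energy, 34.4 kcal/mol. By itself the entropy term is +10.7 kcal/mol: two molecules that moved freely are one unit at the saddle point, and that motion is now vibration. The corrections of 119 counted steps of the class have a median of +11.0 kcal/mol; four fifths lie from +10.5 kcal/mol to +12.3 kcal/mol; the step told here lies inside that range. An estimate for a further step of the class: its electronic barrier and 11.0 kcal/mol on top, give or take 1.3 kcal/mol; at least four counted steps in five bear that out. The rule's answer for this step is 34.7 kcal/mol, the calculated barrier 34.4 kcal/mol; they part by 0.3 kcal/mol: inside the margin.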